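`CC(=O)O/[CH:8]=[CH:9]\[CH2:5][O:3][C:4]#[N:7]>>CC(=O)O[C@H:8]([CH:9]=[CH2:5])[N:7]=[C:4]=[O:3]`

`C1CCC(/[CH:8]=[CH:9]\[CH2:5][O:3][C:4]#[N:7])C1>>C1CCC([C@@H:8]([N:7]=[C:4]=[O:3])[CH:9]=[CH2:5])C1`

One class holds both reactions shown: taken from left to right as drawn, either one is a [3,3]-sigmatropic rearrangement of an allylic cyanate or thiocyanate to an isocyanate or isothiocyanate.

One group is all that changes between the two structures: C8 carries an acetoxy group in the acetoxy member and a cyclopentyl group in the cyclopentyl member. Note to self: the drawing is otherwise the same for both, so one account covers them. Left-hand side: a cyanate, with O3 bonded to C4 and to the methylene carbon C5, a triple bond from C4 to N7, C5 attached to C9, and a double bond between C9 and C8. Right-hand side: an isocyanate, the chain of N7, C4 and O3 joined by two double bonds, with N7 on C8, and a vinyl group made of C9 and C5, also on C8. New on the right: N7-C8 forms. Gone from the left: O3-C5 breaks. C9-C8 drops to a single bond, C5-C9 rises to a double bond, C4-O3 rises to a double bond, and N7-C4 goes from triple to double. The varied group sits directly on an atom whose bonds change, on each side: on the left on a double-bonded carbon at the end of the allyl chain, on the right on the carbon carrying N7, the vinyl group and one hydrogen. Its link to C8 is an oxygen in the acetoxy member and a ring carbon in the cyclopentyl member.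

In the solvent model no structure is relaxed again: reactants and products stand as optimised in the gas phase; the level B3LYP-D3(BJ)/def2-SVP and electronic energy are common to the four reaction energies; two reaction energies within 1.0 kcal/mol of each other are too close to call; otherwise the more negative one is named as the lower; right-hand side less left-hand side, taken between the reactant and the product, each at its lowest located minimum: that is either member's reaction energy.

In the gas phase, -28.8 kcal/mol is computed as the reaction energy of the acetoxy member, -30.2 kcal/mol as that of the cyclopentyl member: the cyclopentyl member is lower in reaction energy by 1.4 kcal/mol.

The reaction energies in a conductor-like polarizable continuum model of acetonitrile are -26.7 kcal/mol (the acetoxy member) and -27.2 kcal/mol (the cyclopentyl member): a difference of 0.5 kcal/mol, too close to call.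

The cyclopentyl member's reaction energy less the acetoxy member's equals the energy of an exchange on paper, in which the cyclopentyl member's reaction runs forwards and the acetoxy member's backwards.

The acetoxy member's reaction energy shifts by +2.1 kcal/mol between the gas phase and the conductor-like model of acetonitrile; the cyclopentyl member's shifts by +3.0 kcal/mol; that takes the difference from -1.4 kcal/mol to -0.5 kcal/mol: a change of 0.9 kcal/mol.

For 205 pairs from 147 reactions of the class, one reaction energy shifts by 2.8 kcal/mol and a pair's difference by 0.5 kcal/mol (median sizes); in eight pairs out of ten the difference changes by 1.0 kcal/mol at most; ranking is possible in the gas phase for 151 pairs: in the conductor-like model of acetonitrile the ranking comes out the same in 136, opposite in none, too close to call in 15; this pair was itself counted.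

For one more pair from the class, no correction is applied: the difference in the gas phase is taken over in the conductor-like model of acetonitrile, and eight times out of ten that misses by 1.0 kcal/mol or less; in 136 of the 151 ranked pairs the lower member stays the same; one reaction energy alone shifts by 2.8 kcal/mol in the median, at least double the 0.5 kcal/mol of a difference; the accuracy of the continuum model is not what these counts test.

This pair's own difference changes by 0.9 kcal/mol between the two settings, within the rule's 1.0 kcal/mol; the cyclopentyl member lies lower in the gas phase, while in the conductor-like model of acetonitrile no lower member can be named.

How often such an estimate holds was counted on some computed cases of the class; for further cases it may hold less often.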